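In the diene `Br[C:5]([CH:2]=[CH2:8])=[CH2:7]` the bromine sits on C5, an inner carbon of the four-carbon chain, while the ends C7 and C8 are methylene groups. In the quinone `O=C1C=C(Cl)C(=O)[CH:3]=[CH:4]1` the reacting carbons C3 and C4 each carry one hydrogen and each stand next to a carbonyl carbon; the chlorine is placed on the other ring double bond. The new bonds C8-C4 and C7-C3 form, and a six-membered carbocycle is fused onto the quinone ring in `O=C1C=C(Cl)C(=O)[C@@H:3]2[CH2:7][C:5](Br)=[CH:2][CH2:8][C@H:4]12`. C8-C2, C5-C7 and C4-C3 each drop to a single bond, and C2-C5 rises to a double bond that keeps the bromine. The transition state is a ring of six reacting atoms, and the path treated is the endo one.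

The forecaster reasoned that the two carbonyl groups and the remote chlorine should make the quinone double bond a ready partner for the diene. It reasoned that the bromine would neither help nor hinder the diene to any degree. The forecaster expected the unsubstituted C3 and C4 to leave the approach open. For the reaction energy the forecaster argued that two pi bonds would be traded for two sigma bonds, and it thought that the remaining enedione would partly offset the conjugation given up.

For the energies that follow, the level is ωB97M-V/def2-TZVP//B3LYP-D3(BJ)/def2-SVP in the gas phase and the energies are given in electronic energy, unless something else is named; a barrier is counted from the separated molecules. The saddle point lies at a 13.1 kcal/mol barrier in electronic energy above the separated molecules at ωB97M-V/def2-TZVP//B3LYP-D3(BJ)/def2-SVP in the gas phase. On this height, the blind forecast of 14.0 kcal/mol for the barrier in electronic energy above the separated molecules at ωB97M-V/def2-TZVP//B3LYP-D3(BJ)/def2-SVP in the gas phase was 0.9 kcal/mol too high, which counts as a hit. The product side is fixed by a -46.0 kcal/mol reaction energy in electronic energy between the separate, relaxed molecules of the two sides at ωB97M-V/def2-TZVP//B3LYP-D3(BJ)/def2-SVP in the gas phase. The blind forecast of -34.0 kcal/mol for the reaction energy in electronic energy between the separate, relaxed molecules of the two sides at ωB97M-V/def2-TZVP//B3LYP-D3(BJ)/def2-SVP in the gas phase was 12.0 kcal/mol too high.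

The same saddle point can be quoted in other kinds of energy. With the vibrations in their ground states, going from electronic energy to electronic energy with zero-point energy at B3LYP-D3(BJ)/def2-SVP in the gas phase raises the barrier, counted from the separated molecules, by 1.6 kcal/mol. With thermal terms, going from electronic energy to enthalpy at B3LYP-D3(BJ)/def2-SVP in the gas phase moves the barrier, counted from the separated molecules, by 0.9 kcal/mol, which counts as about the same. The free energy of activation is the free energy of the transition state counted from that of the starting molecules. The calculation places it as a 28.6 kcal/mol barrier in free energy (harmonic, 1 atm) above the separated molecules at ωB97M-V/def2-TZVP//B3LYP-D3(BJ)/def2-SVP in the gas phase. When the low modes are treated after Grimme, going from electronic energy to free energy (low modes after Grimme, 1 atm) at B3LYP-D3(BJ)/def2-SVP in the gas phase raises the barrier, counted from the separated molecules, by 16.3 kcal/mol. In the other standard state this treatment yields a 27.5 kcal/mol barrier in free energy (low modes after Grimme, 1 M) above the separated molecules at ωB97M-V/def2-TZVP//B3LYP-D3(BJ)/def2-SVP in the gas phase.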